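Look at the bonds that have to be made and broken in `CO[C:4]1=[C:6](C)[C@H:7]2[C:3](=O)[O:9][C@:1]1(C(F)(F)F)[CH:2]=[CH:10]2>>O=[C:3]=[O:9].CO[c:4]1[c:1](C(F)(F)F)[cH:2][cH:10][cH:7][c:6]1C`: C7-C3 and C1-O9 break, and no pair of separate atoms forms a new bond. As drawn, from left to right, this step is a retro-Diels-Alder loss of carbon dioxide from the bicyclic adduct of a 2-pyrone and an alkyne.

What is on the left? You have one bicyclic lactone: a six-membered all-carbon ring spanned by a two-atom bridge. Its ring carbons stand in the order C1, C4, C6, C7, C10, C2, with C6-C4 and C10-C2 drawn double, and the bridge runs from C7 through the carbonyl carbon C3 and the ring oxygen O9 to C1. What sits at the reacting atoms? C1 carries the trifluoromethyl group besides O9, C2 and C4. C7 carries a hydrogen besides C3, C6 and C10. C3 has its carbonyl oxygen. C4 bears the methoxy group, C6 a methyl group, and C2 and C10 a hydrogen each.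

What is on the right? You have two molecules. One is carbon dioxide, made of C3, O9 and the carbonyl oxygen, and there O9-C3 rises to a double bond. The other is a benzene ring built from those six ring carbons. In that ring C7-C10, C7-C6, C2-C1 and C1-C4 gain double-bond character. C10-C2 and C6-C4, drawn double on the left, stand on the right as bonds of the benzene ring.

All energies are electronic energies in the gas phase; only the level of the energy changes: the geometries are those of B3LYP-D3(BJ)/def2-SVP; by reaction energy is meant the difference between the separate, relaxed molecules of the two sides. This step's reaction energy reads -55.4 kcal/mol at B3LYP/def2-SVP and -49.5 kcal/mol at B3LYP-D3(BJ)/def2-SVP: a shift of +5.9 kcal/mol. Among the 367 steps counted for this class, the shift has its median at +5.7 kcal/mol; +5.4 kcal/mol to +6.4 kcal/mol holds eight of ten; this step, one of those counted, lies inside that span. As to a further step of the class, the class's rule gives its reaction energy at B3LYP-D3(BJ)/def2-SVP as the one at B3LYP/def2-SVP plus 5.7 kcal/mol, give or take 0.7 kcal/mol, as far as that span reaches from the median; it is the shift's spread that the margin measures: how near either level comes to the true value is another matter. On this step: -55.4 kcal/mol plus 5.7 kcal/mol gives -49.7 kcal/mol; the calculation at B3LYP-D3(BJ)/def2-SVP has -49.5 kcal/mol, a gap of 0.2 kcal/mol, inside the margin.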